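`CC(=O)N(C)[C:2](=[CH2:6])[CH-:9][N+:7](C)=[CH2:4]`

Beside the reacting atoms the drawing places two groups: on C2 an amide nitrogen that bears a methyl group and an acetyl group, and on N7 a methyl group: `CC(=O)N(C)[C:2](=[CH2:6])[CH-:9][N+:7](C)=[CH2:4]>>CC(=O)N(C)[C:2]1=[CH:9][N:7](C)[CH2:4][CH2:6]1`. As drawn, from left to right, this step is a 1,5-electrocyclisation of a C-vinyl azomethine ylide. The reacting chain of the reactant runs from the methylene carbon C4 through N7, C9 and C2 to the methylene carbon C6. It is drawn with a double bond between N7 and C4, a double bond between C2 and C6, a formal positive charge on N7 and a formal negative charge on C9. C4 and C6 each carry two hydrogens and no other substituent. The reactant holds no ring, and the product holds one of five members, four carbons and one nitrogen. The product is drawn neutral, with no formal charge on any atom. One new bond, C4-C6, joins the two methylene ends, and no bond breaks. C2-C6 drops to a single bond, N7-C4 drops to a single bond, and C9-C2 rises to a double bond. In the product the amide nitrogen stands on C2 at one end of the ring's double bond, and N7 stands on C9 at the other end. Energies, geometries and harmonic frequencies alike come from B3LYP-D3(BJ)/def2-SVP, gas phase; in this class one molecule becomes another; a reaction energy here is the product side's energy less the reactant side's, taken between the reactant and the product, each at its lowest located minimum. In electronic energy the reaction energy is -37.5 kcal/mol, with zero-point energy -35.4 kcal/mol: this step's correction comes to +2.1 kcal/mol. The correction is a change in zero-point energy, the energy that every vibration keeps even at absolute zero: as many molecules leave as entered, and what changes is how stiff the vibrations are. Leaving the class aside and counting all 14,077 computed steps in which one molecule becomes another, none larger than 26 non-hydrogen atoms, the corrections have their median at 0.0 kcal/mol; -0.9 kcal/mol to +1.8 kcal/mol holds four in five; for a step whose class is not counted, that gives: the electronic reaction energy as it stands, margin 1.8 kcal/mol. Counting this class alone, 124 steps give a median correction of +2.1 kcal/mol, four in five between +1.8 kcal/mol and +2.5 kcal/mol; this step lies inside that range. The reaction energy with zero-point energy of a further step of this class is estimated by its electronic reaction energy plus 2.1 kcal/mol, the margin being 0.4 kcal/mol (how far that range reaches from its median); such a margin covers the correction alone and says nothing of how accurate either reaction energy is. This step by the coarser rule: -37.5 kcal/mol unchanged, against -35.4 kcal/mol from the calculation, a gap of 2.1 kcal/mol, outside that rule's margin of 1.8 kcal/mol. The class's rule on this step: -37.5 kcal/mol plus 2.1 kcal/mol gives -35.4 kcal/mol, which is the computed value to the tenth; here the class's rule comes nearer.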